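How far along its path does the saddle point of the step `FC(F)(F)c1ccc([N:7]=[N+:4]=[N-:8])cc1.CO[CH:5]=[CH2:6]>>CO[C@H:5]1[N:8]=[N:4][N:7](c2ccc(C(F)(F)F)cc2)[CH2:6]1` lie, and where does that place the step among others of its class?

Two bonds have to be made, N7-C6 and N8-C5, and no bond has to be broken outright. What has to give way is bond order: C6-C5 drops to a single bond, and N7-N4 drops to a single bond. N8-N4 is drawn double on both sides of the arrow, so the drawing shows no change there. The partners are the azide `FC(F)(F)c1ccc([N:7]=[N+:4]=[N-:8])cc1` and the methyl vinyl ether `CO[CH:5]=[CH2:6]`, and the product is `CO[C@H:5]1[N:8]=[N:4][N:7](c2ccc(C(F)(F)F)cc2)[CH2:6]1`. As drawn, from left to right, this step is a 1,3-dipolar cycloaddition of an azide to an alkene.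

In the azide the chain of nitrogens runs N7, N4, N8. N7 carries the benzene ring, N4 in the middle holds the formal positive charge, and N8 at the end holds the formal negative charge and bears no substituent. The benzene ring carries the trifluoromethyl group para to N7. In the alkene, C5 carries the methoxy group and one hydrogen, while C6 is a methylene end with two hydrogens.

The drawing joins the partners in one orientation: N7, the nitrogen with the aryl group, bonds to the methylene end C6, and N8, the bare end of the azide, bonds to C5, the carbon with the methoxy group. The product holds a five-membered ring of three nitrogens and two carbons, N7, N4, N8, C5 and C6, and no formal charges remain. In that ring C5 is bonded to N8, C6, the methoxy oxygen and one hydrogen, and it is drawn as a stereocentre. C6 is bonded to N7, C5 and two hydrogens. N7 keeps the aryl group and is singly bonded to N4, and N4 is doubly bonded to N8. At the saddle point the reacting atoms N7, N4, N8, C5 and C6 form a ring of five atoms.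

How far a bond has come means the share that it has made of its change in Wiberg bond order between the path's two ends; energies are electronic, at B3LYP-D3(BJ)/def2-SVP, in the gas phase, counted from the complex of the two partners. The step has a barrier of 21.7 kcal/mol and a reaction energy of -21.9 kcal/mol. The saddle point has N7-C6 at 2.13 Å (bond order 0.34) and N8-C5 at 2.16 Å (bond order 0.34). On the mean the two forming bonds have come 35% of their way at the saddle point; the 434 steps of its class computed alike show a median of 35%, eight of ten between 26% and 39%: this step lies inside that span. These steps split at their median reaction energy, -21.0 kcal/mol: the more downhill half has its saddle points at a median of 34%, the other half at 37%: in this class the bonds have come less far at the saddle points of the more downhill steps; this step is of the more downhill half. Its class beside two others computed alike, in the order of their median reaction energies; each gives that median and the median of how far the bonds have come at the saddle points: an intramolecular Diels-Alder reaction, 166 steps: -36.3 kcal/mol, 35%; this step's class, 434 steps: -21.0 kcal/mol, 35%; a cheletropic loss of sulfur dioxide from a 3-sulfolene to a diene, 408 steps: +1.1 kcal/mol, 54%. On a next step of this step's class allow for 9 points to either side of the class's median: eight of ten or more of its steps lie within that; less far the more downhill that next step is. At the more reliable ωB97M-V/def2-TZVP the median reaction energy for the cheletropic loss of sulfur dioxide from a 3-sulfolene to a diene would be about +14 kcal/mol in place of +1.1 kcal/mol.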